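`C[O:9][C:2](N)(N)[CH2:3][CH2:4]C`

The bonds of this step change in a ring of four atoms at the saddle point, C2, C3, C4 and O9, and the reaction as drawn is `C[O:9][C:2](N)(N)[CH2:3][CH2:4]C>>C[O:9][CH2:3][C:2](N)(N)[CH2:4]C`. A carbon-carbon bond forms, a carbon-oxygen bond forms, a carbon-carbon bond breaks and a carbon-oxygen bond breaks: this pattern the step shares with the other members of its class, steps that start from one molecule, all from two public data sets, all recomputed at one level. The sorting looks at the changing bonds and at which of them share an atom, at nothing beyond in the molecule; the members hold up to 10 non-hydrogen atoms.

The reactant is a single open-chain molecule with no ring and no formal charge. Its centre is C2, a carbon with four single bonds and no hydrogen. Two amino groups are attached to it, along with O9 and C3. O9 carries a methyl group, and the two atoms form a methoxy group. C3 is a methylene carbon whose other neighbour is C4, a second methylene carbon, and C4 carries the methyl group at the end of the chain. C2 therefore bears a straight propyl chain in the drawing, with C3 as the chain's attached end. Four single bonds are involved in the change. C2-O9 breaks, which takes the methoxy oxygen off the carbon with the two amino groups. C3-C4 breaks, which parts the two methylene carbons. C2-C4 forms and C3-O9 forms. The product is an isomer of the reactant and is also open-chain. In it, the new bond to C4 gives C2 an ethyl group, and the new bond to O9 turns C3 into the methylene carbon of a methoxymethyl group on C2.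

In this class one molecule passes through the saddle point; its barriers here are measured from the minimum at the reactant end of the path, at B3LYP-D3(BJ)/def2-SVP, on that level's own geometries and harmonic frequencies, the gas ideal at 1 atm, 298.15 K. Zero-point energy, thermal enthalpy and entropy all change on the way up; the first two changes, and minus the temperature times the third, make the electronic barrier a free energy of activation. A correction of -6.1 kcal/mol leads from this step's barrier of 85.7 kcal/mol in electronic energy to 79.6 kcal/mol in free energy. Counted over 92 of the class's steps, the correction has a median of -4.9 kcal/mol; the middle four fifths reach from -6.5 kcal/mol to -2.4 kcal/mol; the step told here lies inside that range. For a further step of the class: its electronic barrier less 4.9 kcal/mol, margin 2.5 kcal/mol: enough in at least four of five counted steps. 85.7 kcal/mol less 4.9 kcal/mol leaves 80.8 kcal/mol; computed: 79.6 kcal/mol; the gap, 1.2 kcal/mol, lies inside the margin.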